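Notes to self, groups at the reacting atoms as drawn: `CN(C)C(=O)c1cc[c:3]([N+:2]#[C-:4])cc1>>CN(C)C(=O)c1cc[c:3]([C:4]#[N:2])cc1`. C3 is a carbon of the benzene ring, and on the left it carries the isocyano group through N2, with C4 as that group's terminal atom. N2 bears a formal plus charge, C4 a formal minus charge, and a triple bond joins them. The ring carbon opposite C3 bears the dimethylamide group, three ring bonds away in either direction. The step drawn here, read from left to right, is a rearrangement of an isocyanide to a nitrile.

One molecule stands on each side, and the two are isomers: every atom on the left turns up on the right. The product is the matching nitrile, with the cyano group on C3. One bond forms and one breaks. C3-C4 is the new bond, and C3-N2 is lost. The group on the ring has changed its point of attachment: C4, terminal on the left, is now the atom bound to C3, and N2, bound to C3 on the left, is now the terminal atom. Both formal charges are gone on the right, where the drawing puts no charge on N2 or C4.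

Throughout this class one molecule becomes another; for both reaction energies the reactant side's energy is taken off the product side's: a difference between the reactant and the product, each at its lowest located minimum; the level is B3LYP-D3(BJ)/def2-SVP in the gas phase, for geometries and harmonic frequencies too; free energies are for ideal gases at 298.15 K, each species at 1 atm. The correction of this step is +0.3 kcal/mol: its reaction energy is -19.1 kcal/mol in electronic energy and -18.8 kcal/mol in free energy. Across all classes, over 14,077 computed steps in which one molecule becomes another (none larger than 26 non-hydrogen atoms), the correction has a median of 0.0 kcal/mol, and four in five lie between -1.7 kcal/mol and +2.8 kcal/mol; a step of an unknown class can go by its electronic reaction energy alone, give or take 2.8 kcal/mol. Set apart as this class, 192 counted steps show a median correction of +0.4 kcal/mol, with +0.1 kcal/mol to +0.5 kcal/mol for four in five; the step told here stands inside that range. The class's rule gives a further step's reaction energy in free energy as its electronic reaction energy plus 0.4 kcal/mol, give or take 0.3 kcal/mol, that range's farthest reach from its median; what the margin covers is the correction's spread, not the error of a reaction energy. Worked on this step, the rule by the count of molecules keeps -19.1 kcal/mol; computed: -18.8 kcal/mol; 0.3 kcal/mol apart, inside the count's margin of 2.8 kcal/mol. With the class's median instead, -19.1 kcal/mol plus 0.4 kcal/mol makes -18.7 kcal/mol, 0.1 kcal/mol away from the computed -18.8 kcal/mol, inside the class's margin of 0.3 kcal/mol; of the two the class's rule lands nearer.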